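`CC(=O)/[CH:8]=[N+:2](/C)[O-:3].CC(=O)N[CH:9]=[CH2:6]`

Notes on this one, for later. Start with the groups. C8 carries an acetyl group and one hydrogen and is double-bonded to N2. N2 carries a methyl group and O3, with a formal plus on N2 and a formal minus on O3. On the other partner, C9 carries an acetamido group through its nitrogen, and C6 at the far end of the double bond is a methylene end. Drawn out, the step is `CC(=O)/[CH:8]=[N+:2](/C)[O-:3].CC(=O)N[CH:9]=[CH2:6]>>CC(=O)N[C@@H:9]1[O:3][N:2](C)[C@@H:8](C(C)=O)[CH2:6]1`.

The step drawn here, read from left to right, is a 1,3-dipolar cycloaddition of a nitrone to an alkene.

C8-C6 forms and O3-C9 forms, and the product has a five-membered ring of O3, N2, C8, C6 and C9. The saddle point in question is the endo one, with the carbonyl of the acetyl group on C8 turned s-trans to the C8-N2 double bond.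

The forecaster reasoned that the acetyl group would pull density out of the nitrone and lower its empty orbital. It reasoned that the acetamido nitrogen would push density into the alkene and raise its filled orbital. The forecaster concluded that such a matched pairing would give a barrier below that of an unactivated nitrone with a simple alkene. The forecaster assumed that bringing two planar partners together would still cost distortion. For the overall energy the forecaster reasoned that two pi bonds would be traded for two sigma bonds. It expected that gain to be offset by lost conjugation of the acetyl group and of the amide and by the weak oxygen-nitrogen bond left in the ring. The forecaster concluded that the step would be clearly exothermic but not extreme.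

Now the height of the climb. Energies are given in electronic energy at ωB97M-V/def2-TZVP//B3LYP-D3(BJ)/def2-SVP in the gas phase and a barrier is counted from the separated molecules, unless something else is named. The saddle point stands at a barrier that comes to 13.6 kcal/mol in electronic energy above the separated molecules at ωB97M-V/def2-TZVP//B3LYP-D3(BJ)/def2-SVP in the gas phase. The blind forecast of 13.0 kcal/mol for the barrier in electronic energy above the separated molecules at ωB97M-V/def2-TZVP//B3LYP-D3(BJ)/def2-SVP in the gas phase turned out 0.6 kcal/mol too low, which counts as a hit.

Next, the same structures under other methods. On the geometries optimised at B3LYP-D3(BJ)/def2-SVP, the saddle point's and those of the minima on both sides, the barrier in electronic energy above the separated molecules in the gas phase comes to 7.9 kcal/mol at B3LYP-D3(BJ)/def2-SVP, 13.5 kcal/mol at B3LYP-D3(BJ)/def2-TZVP, 12.4 kcal/mol at M06-2X/6-311+G(d,p), 10.1 kcal/mol at M06-2X/6-31G(d) and 13.6 kcal/mol at ωB97M-V/def2-TZVP. Shift by shift, in electronic energy in the gas phase, the change from B3LYP-D3(BJ)/def2-SVP to B3LYP-D3(BJ)/def2-TZVP//B3LYP-D3(BJ)/def2-SVP raises the barrier, counted from the separated molecules, by 5.6 kcal/mol. Keeping the same reference, in electronic energy in the gas phase, the change from B3LYP-D3(BJ)/def2-SVP to M06-2X/6-311+G(d,p)//B3LYP-D3(BJ)/def2-SVP raises the barrier, counted from the separated molecules, by 4.5 kcal/mol. Last among the levels, in electronic energy in the gas phase, the change from B3LYP-D3(BJ)/def2-SVP to M06-2X/6-31G(d)//B3LYP-D3(BJ)/def2-SVP raises the barrier, counted from the separated molecules, by 2.2 kcal/mol.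

Solvent comes at the end of this list. For acetonitrile, the barrier, counted from the separated molecules, rises by 3.9 kcal/mol on the way from the gas phase into a conductor-like polarizable continuum model of acetonitrile, at B3LYP-D3(BJ)/def2-SVP, in electronic energy, and the barrier, counted from the separated molecules, rises by 4.1 kcal/mol on the way from the gas phase into the SMD (solvation model based on density) continuum model of acetonitrile, at B3LYP-D3(BJ)/def2-SVP, in electronic energy. For toluene, the barrier, counted from the separated molecules, rises by 2.1 kcal/mol on the way from the gas phase into a conductor-like polarizable continuum model of toluene, at B3LYP-D3(BJ)/def2-SVP, in electronic energy, and the barrier, counted from the separated molecules, rises by 2.8 kcal/mol on the way from the gas phase into the SMD (solvation model based on density) continuum model of toluene, at B3LYP-D3(BJ)/def2-SVP, in electronic energy.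

Now where the step leads. The path spans a reaction energy that comes to -25.1 kcal/mol in electronic energy between the minima at the two ends of the path at ωB97M-V/def2-TZVP//B3LYP-D3(BJ)/def2-SVP in the gas phase. It also carries a reaction energy that comes to -16.2 kcal/mol in electronic energy between the minima at the two ends of the path at B3LYP-D3(BJ)/def2-SVP in the gas phase. The step ends on a reaction energy that comes to -32.7 kcal/mol in electronic energy between the separate, relaxed molecules of the two sides at ωB97M-V/def2-TZVP//B3LYP-D3(BJ)/def2-SVP in the gas phase. The blind forecast of -24.0 kcal/mol for the reaction energy in electronic energy between the separate, relaxed molecules of the two sides at ωB97M-V/def2-TZVP//B3LYP-D3(BJ)/def2-SVP in the gas phase turned out 8.7 kcal/mol too high.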